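An acetyl group sits on one end of the nitrile oxide `CC(=O)C#[N+][O-]`, and the alkyne `CC#CBr` carries a methyl group on one triple-bonded carbon and a bromine on the other. The reaction as drawn, with its reacting atoms labelled, is `CC(=O)[C:3]#[N+:2][O-:8].C[C:5]#[C:1]Br>>CC(=O)[c:3]1[n:2][o:8][c:1](Br)[c:5]1C`. The step drawn here, read from left to right, is a 1,3-dipolar cycloaddition of a nitrile oxide to an alkyne.

In the nitrile oxide, the chain of reacting atoms runs from C3 through N2 to O8. C3 is joined to N2 by a triple bond and bears the carbonyl carbon of the acetyl group, with no hydrogen on it. N2 carries a formal positive charge, and O8, at the end of the chain, carries a formal negative charge. In the alkyne, C5 and C1 are joined by a triple bond. C5 bears the methyl group and C1 bears the bromine, and neither of these two carbons has a hydrogen. The ends of the chain, C3 and O8, are the atoms that bond to the alkyne. Two bonds form. C3-C5 is a new bond between the acetyl-bearing carbon and the methyl-bearing carbon. O8-C1 is a new bond between the oxygen and the bromine-bearing carbon. C3-N2 and C5-C1, both drawn triple in the reactants, are no longer triple in the product. What is new in the product is a five-membered ring with the nitrogen and oxygen side by side and no formal charges; C3 bears the acetyl group, C5 the methyl group and C1 the bromine.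

Counted from the separated molecules: electronic energies, gas phase, geometries from B3LYP-D3(BJ)/def2-SVP throughout. This step's barrier is 11.3 kcal/mol at B3LYP-D3(BJ)/def2-SVP and 15.8 kcal/mol at ωB97M-V/def2-TZVP: it moves by +4.5 kcal/mol. The 111 steps of its class computed alike show +4.4 kcal/mol in the median for that change, eight of ten between +3.4 kcal/mol and +6.1 kcal/mol: this step lies inside that span. A next step of this class computed alike: its barrier at B3LYP-D3(BJ)/def2-SVP plus the class's median, give or take 1.7 kcal/mol, is what to expect at ωB97M-V/def2-TZVP: it held in eight of ten or more of these steps. For this step the sum is 15.7 kcal/mol and the barrier at ωB97M-V/def2-TZVP 15.8 kcal/mol: 0.1 kcal/mol apart, within the allowance; without the median added the miss is 4.5 kcal/mol; this step is one of the 111 steps counted.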